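Question: in the rearrangement `COC(OC)/[CH:8]=[CH:5]/[O:7][CH2:2][CH:3]=[CH2:6]>>COC(OC)[C@@H:8]([CH2:6][CH:3]=[CH2:2])[CH:5]=[O:7]`, which has come furthest at the transition state, the bond between the ether oxygen and the allyl methylene group or the new bond between the two outer carbon atoms?

Answer. The reactant `COC(OC)/[CH:8]=[CH:5]/[O:7][CH2:2][CH:3]=[CH2:6]` is an allyl vinyl ether whose vinyl group bears a dimethyl acetal carbon. The product `COC(OC)[C@@H:8]([CH2:6][CH:3]=[CH2:2])[CH:5]=[O:7]` is an aldehyde with the allyl group and the acetal carbon on the atom beside the carbonyl group. One bond forms, C8-C6, and one bond breaks, O7-C2. The reacting atoms close a ring of six atoms at the transition state, a boat.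

The Wiberg bond orders (IAO basis, at B3LYP-D3(BJ)/def2-SVP) of the bonds that change, each at the reactant end of the path, at the transition state and at the product end: C8-C6 0.00, 0.27, 0.99; O7-C2 0.94, 0.39, 0.00; C5-O7 1.09, 1.42, 1.93; C2-C3 1.02, 1.41, 1.97; C8-C5 1.80, 1.49, 0.97; C3-C6 1.97, 1.55, 1.03.

O7-C2 joins the ether oxygen to the allyl methylene group, and C8-C6 joins the vinyl carbon next to the acetal carbon to the terminal methylene carbon of the allyl group; at the transition state O7-C2, which breaks, has gone through 59% of its change in bond order, the most among the bonds that form or break, and C8-C6, which forms, through 28%, the least. The synchronicity at the transition state is 0.64: it is counted only over the bonds that form or break (C8-C6 and O7-C2), not over those that only change their order, and 1 would mean that all of them have gone through the same share of their change in bond order.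

The IAO charges on the labelled atoms, at B3LYP-D3(BJ)/def2-SVP, in e, again at the reactant end of the path, the transition state and the product end: C8 -0.26, -0.21, -0.17; C5 0.07, 0.15, 0.28; O7 -0.32, -0.42, -0.37; C2 -0.04, -0.12, -0.30; C3 -0.13, -0.17, -0.12; C6 -0.28, -0.20, -0.24.

O7 is the ether oxygen of the reactant and the carbonyl oxygen of the aldehyde, bonded to the vinyl carbon C5 throughout, and on the way to the transition state O7 has become more negative by 0.10 e: the largest such shift among the labelled atoms. Of the whole shift in charge on the labelled atoms about half lies before the transition state. Added up over the changing bonds that end at one atom, the Wiberg orders at the reactant end of the path, at the transition state and at the product end come to: O7 (O7-C2 and C5-O7): 2.03, 1.81, 1.93, lowest at the transition state.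

For the passage of the allyl vinyl ether through the boat ring the calculation gives a 36.5 kcal/mol barrier in electronic energy above the reactant at its lowest located minimum at ωB97M-V/def2-TZVP//B3LYP-D3(BJ)/def2-SVP in the gas phase.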